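`CC(=O)O[C@@H]1OC(=O)[C@@](C)([C:7](c2ccccc2)=[O:2])[C@@H]1C.[FeH2:9]<-1<-2(<-[C-]#[O+])<-[P:4](C)(C)CC[NH:8]1CC[P:1]2(C)C`

Both sides of this step carry the same lactone ring with its acetoxy group, the same phenyl on C7 and the same H9a on Fe9. The step, start to end: `CC(=O)O[C@@H]1OC(=O)[C@@](C)([C:7](c2ccccc2)=[O:2])[C@@H]1C.[FeH2:9]<-1<-2(<-[C-]#[O+])<-[P:4](C)(C)CC[NH:8]1CC[P:1]2(C)C>>CC(=O)O[C@@H]1OC(=O)[C@@](C)([C@@H:7](c2ccccc2)[O-:2])[C@@H]1C.[FeH+:9]<-1<-2(<-[NH:8](CC[P:4]2(C)C)CC[P:1]1(C)C)<-[C-]#[O+]`. The step is a hydride transfer from iron to a carbonyl carbon, which gives an ion pair. As the drawing has it, C7-H9b forms while Fe9-H9b breaks. Both geometries and energies are those of a neural network potential named OrbMol v2. At the start Fe9 bears carbon monoxide and an amine pincer with two dimethylphosphino arms. Fe9 also carries the hydrides H9a and H9b, and N8 carries H8. C7 starts as a ketone carbon, bonded to O2, the phenyl and the quaternary ring carbon, and ends as an alkoxide carbon carrying the former H9b. At the start the two drawn molecules make up one complex.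

The forecaster saw the drawing, the kind of step, the method and a note on the starting form, but no number. The forecaster took H9b to sit across from the second hydride H9a, which made it strongly hydridic, and reasoned that an electron-rich iron with phosphine and amine donors and a single carbon monoxide acceptor should release it easily. It counted H8 as the key help, able to hydrogen-bond to O2 as charge built up and to hold the pair together in the gas phase. It judged C7 activated as an aryl ketone beside a carbon bearing the lactone carbonyl, with the acetoxy group adding further pull, though it noted that the quaternary neighbour crowded C7 and that the phenyl conjugation was lost on the way to the alkoxide. The methyl groups on phosphorus kept the approach open, which made the steric cost seem modest. It reasoned that little reorganisation was needed beyond moving H9b and pyramidalising C7, and expected a fairly low barrier. The forecaster judged a cation with an open site, held to a bare alkoxide only by electrostatics and the hydrogen bond, to be uphill, and it expected a mildly endothermic step to place the saddle point slightly past midway, with C7-H9b still well longer than a finished bond.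

Now for what the calculation found. The complex was taken as a singlet throughout. OrbMol v2 imitates ωB97M-V/def2-TZVPD; a small network taught at this level on similar steps corrected the electronic energies. The electronic energies include no zero-point energy, and a hydrogen moves in this step. Values are gas-phase electronic energy, measured from the starting form. The calculation finds a climb of 3.8 kcal/mol to the saddle point. The barrier starts from one conformer and arrangement of the partners, and a lower one is not ruled out. The guess for the barrier, 11.0 kcal/mol, proved 7.2 kcal/mol too high. The second minimum sits 7.6 kcal/mol below the first. The guess for end minus start, 6.0 kcal/mol, was 13.6 kcal/mol too high.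

Geometry next, starting with the hydrogen in flight. C7-H9b comes to 1.77 Å at the transition state, and on C7-H9b in the transition structure the forecaster named 1.52 Å, which is 0.25 Å too short. At the transition state Fe9-H9b measures 1.67 Å, and for Fe9-H9b at the saddle point the forecast was 1.72 Å, 0.05 Å too long. At the saddle point O2···H8 is 1.94 Å, while N8-H8 is 1.02 Å at the saddle point. At the transition state O2-C7 reads 1.24 Å. Then the rest of the frame. Fe9-N8 measures 2.08 Å in the transition structure, and Fe9-P4 measures 2.20 Å at the transition state. Fe9-P1 comes to 2.18 Å in the transition state, and Fe9-H9a is 1.54 Å at the transition state. Bond lengths at the start and the end are left out, as too few were checked. The step ends at an ion pair, in which O2 is held by H8 on N8. At the end H9b still bridges to Fe9, although the drawing gives no bond.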